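My first look goes where the forecaster's first thought went, to the drawing: `O=[C:8]([N:1]=[N+:6]=[N-:7])[C:2]1(c2cccnc2)CC1>>[N:7]#[N:6].O=[C:8]=[N:1][C:2]1(c2cccnc2)CC1`. The forecaster reasoned that the loss of dinitrogen should be coupled to the migration of the carbon group. As drawn, from left to right, this step is a Curtius rearrangement.

Now I read the drawing myself, atom by atom. C8 carries the oxygen and the nitrogen chain N1, N6, N7. C2 is bonded to C8. C2 is also a carbon of a cyclopropane ring, and it bears a pyridine ring. On the product side, N6 and N7 stand alone as dinitrogen. C8 keeps its oxygen and stays bonded to N1. N1 is now bonded to C2. So I have my list of drawn changes. C2-N1 forms. C2-C8 breaks. N1-N6 breaks. One bond forms and two break. I commit to that and move on.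

How high should the barrier be? The forecaster reasoned that C2 should be a fairly willing migrating group. It thought that the ring bonds would have appreciable p character. It also thought that the pyridine ring would give a little help to the partial positive charge on the moving carbon. The forecaster expected the remote pyridine nitrogen to temper that help slightly. The forecaster concluded that the barrier should lie somewhat below that of a simple alkyl acyl azide.

What should the transition state look like? The forecaster expected N1-N6 to be stretched noticeably ahead of the migration. It expected C2-C8 to be only partly broken. It expected C2-N1 to be still long. The forecaster pictured the nitrogen loss as the part further on and the migration as partway along. It concluded that the transition state should be central.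

That is the forecast. I turn to the calculation now, one question at a time. What follows is electronic energy at ωB97M-V/def2-TZVP on geometries from B3LYP-D3(BJ)/def2-SVP in the gas phase wherever nothing else is named, with each barrier counted from the minimum at the reactant end of the path.

The height comes before anything else. The climb comes out as a barrier of 29.4 kcal/mol in electronic energy above the minimum at the reactant end of the path at ωB97M-V/def2-TZVP//B3LYP-D3(BJ)/def2-SVP in the gas phase. The blind forecast of 28.0 kcal/mol for the barrier in electronic energy above the minimum at the reactant end of the path at ωB97M-V/def2-TZVP//B3LYP-D3(BJ)/def2-SVP in the gas phase came out 1.4 kcal/mol too low, which counts as a hit. The whole step comes with a reaction energy in electronic energy between the minima at the two ends of the path at ωB97M-V/def2-TZVP//B3LYP-D3(BJ)/def2-SVP in the gas phase that comes to -52.8 kcal/mol.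

Next I take the lengths, one bond at a time. I start with the carbon-carbon bond that breaks. The path opens with a C2-C8 distance of 1.50 Å at the reactant end of the path and reaches a C2-C8 distance of 1.58 Å at the transition state. The forecast of 1.80 Å for C2-C8 came out 0.22 Å too long.

Now the nitrogen-nitrogen bond that breaks. The optimised structures show an N1-N6 distance of 1.24 Å at the reactant end of the path and then an N1-N6 distance of 1.78 Å at the transition state. The forecast of 1.60 Å for N1-N6 came out 0.18 Å too short.

The new bond is the one still to check. The path holds a C2-N1 distance of 2.17 Å, and then a C2-N1 distance of 1.43 Å at the product end of the path.

Lengths alone leave me short of a measure of progress, so I bring in electronic structure. The charges are IAO charges and the bond orders are of Wiberg's kind, in the IAO basis, at B3LYP-D3(BJ)/def2-SVP. I look at the two breaking bonds side by side. The bond order of C2-C8 at the transition state, 0.77, is larger than that of N1-N6, 0.50.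

The charges on the two nitrogen atoms are worth a look as well. The path shows 0.36 e on N6 at the reactant end of the path, then 0.15 e on N6 at the transition state. For the nitrogen that stays, it shows -0.33 e on N1 at the reactant end of the path, then -0.25 e on N1 at the transition state.

How far has each bond come? I take them one by one. N1-N6 has covered 65% of the way to its product bond order. For the carbon-carbon bond that breaks, C2-C8 has covered 23% of the way to its product bond order. For the new bond, C2-N1 has covered 15% of the way to its product bond order. One figure remains for the three of them: the three forming and breaking bonds have made 34% of their change in bond order on average.

That brings me to the place of the transition state on the path. The blind forecast that the transition state would be central does not hold: the transition state is early.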